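How much does the barrier of this step depend on the level of theory?

Look at the ring in which the bonds change, in the step `Cl[c:3]1o[cH:1][cH:2][cH:7]1.COC(=O)OC[CH:5]=[O:4]>>COC(=O)OC[C@H:5]1[C@@H:1]2O[C@@:3](Cl)([CH:7]=[CH:2]2)[O:4]1`: at the saddle point the reacting atoms C1, C2, C7, C3, O4 and C5 form a ring of six, and the shape is endo. Four of those atoms, C1, C2, C7 and C3, come from the five-membered ring of `Cl[c:3]1[cH:7][cH:2][cH:1]o1`, where chlorine stands on C3 and the ring oxygen links C3 to C1. The other two, C5 and O4, are the carbon and the oxygen of the aldehyde group of `COC(=O)OC[CH:5]=[O:4]`. Reading the drawing, C1 and C3 are the two ends of the four-carbon stretch, and they take up the new partners: C1-C5 forms and C3-O4 forms. Around the ring the drawn bonds change as well. C2-C7 rises to a double bond. C1-C2 drops to a single bond, C7-C3 drops to a single bond, and C5-O4 drops to a single bond. In the product, `COC(=O)OC[C@@H:5]1[O:4][C@:3]2(Cl)[CH:7]=[CH:2][C@H:1]1O2`, C3 carries chlorine, the ring oxygen, O4 and C7, and C5 keeps its side chain.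

As drawn, from left to right, this step is a hetero-Diels-Alder reaction of a diene with a heterodienophile.

The saddle point and the minima on both sides were optimised at B3LYP-D3(BJ)/def2-SVP; each other level is a single point on those geometries. That leaves three questions for this one saddle point. What barrier does each level give? What reaction energy does each level give for the two sides? And by how much does each barrier differ from the one at the geometry's own level?

Here the level is B3LYP-D3(BJ)/def2-SVP in the gas phase, energies are told in electronic energy and a barrier is measured from the separated molecules, save where something else is named.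

Start with the height of the saddle point. The reference value is an 18.2 kcal/mol barrier in electronic energy above the separated molecules at B3LYP-D3(BJ)/def2-SVP in the gas phase. The single points open with a 24.2 kcal/mol barrier in electronic energy above the separated molecules at B3LYP/6-31G(d)//B3LYP-D3(BJ)/def2-SVP in the gas phase. Next stands a 20.2 kcal/mol barrier in electronic energy above the separated molecules at M06-2X/6-311+G(d,p)//B3LYP-D3(BJ)/def2-SVP in the gas phase. The third single point brings a 17.7 kcal/mol barrier in electronic energy above the separated molecules at PBE0-D3(BJ)/def2-TZVP//B3LYP-D3(BJ)/def2-SVP in the gas phase.

Now the energy between the two sides of the step, taken in the same sequence. The reference value here is a reaction energy of 0.5 kcal/mol in electronic energy between the separate, relaxed molecules of the two sides at B3LYP-D3(BJ)/def2-SVP in the gas phase. The single points open with a reaction energy of 5.4 kcal/mol in electronic energy between the separate, relaxed molecules of the two sides at B3LYP/6-31G(d)//B3LYP-D3(BJ)/def2-SVP in the gas phase. Next stands a reaction energy of -3.6 kcal/mol in electronic energy between the separate, relaxed molecules of the two sides at M06-2X/6-311+G(d,p)//B3LYP-D3(BJ)/def2-SVP in the gas phase. The third single point brings a reaction energy of -3.5 kcal/mol in electronic energy between the separate, relaxed molecules of the two sides at PBE0-D3(BJ)/def2-TZVP//B3LYP-D3(BJ)/def2-SVP in the gas phase.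

That leaves your question in its direct form: set each single-point barrier against the barrier at the geometry's own level, one level at a time. In electronic energy in the gas phase, the change from B3LYP-D3(BJ)/def2-SVP to B3LYP/6-31G(d)//B3LYP-D3(BJ)/def2-SVP raises the barrier, counted from the separated molecules, by 6.0 kcal/mol. For the next single point, in electronic energy in the gas phase, the change from B3LYP-D3(BJ)/def2-SVP to M06-2X/6-311+G(d,p)//B3LYP-D3(BJ)/def2-SVP raises the barrier, counted from the separated molecules, by 2.0 kcal/mol. And for the third, in electronic energy in the gas phase, the change from B3LYP-D3(BJ)/def2-SVP to PBE0-D3(BJ)/def2-TZVP//B3LYP-D3(BJ)/def2-SVP moves the barrier, counted from the separated molecules, by 0.5 kcal/mol: the two values count as about the same.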